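`C[C:9]1(C)[N:2]=[C:1](N)[C:8]1(C)C`

A: In step 1 C9-C8 breaks. The starting molecule is `CC1(C)N=C(N)C1(C)C`, and with labels it is `C[C:9]1([CH3:7])[N:2]=[C:1](N)[C:8]1(C)C`. Its ring has four members. They are C9, N2, C1 and C8. C9 and C8 each carry two methyl groups, C1 carries the amino group, and N2 is doubly bonded to C1.

B: What is left behind when the ring bond between the two dimethyl-bearing carbons is gone?

A: An open molecule, `CC(C)=NC(N)=C(C)C`, or with labels `C[C:9](=[N:2][C:1](N)=[C:8](C)C)[CH3:7]`. Between the two drawings C9-N2 rises to a double bond, C1-N2 drops to a single bond, and C1-C8 rises to a double bond. The ring has opened. What remains is a row of four atoms with two double bonds and a single bond between them, C9 at one tip and C8 at the other. The amino group sits on C1 on both sides of this step, and each tip has its two methyl groups.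

B: And the picture that stands between those two drawings?

A: At the saddle point the reacting atoms form a ring of four atoms. By bond order is meant the Wiberg bond order in the IAO basis, by charge the IAO charge, at B3LYP-D3(BJ)/def2-SVP on the data set's geometries. The calculation finds C9-C8 measuring 2.25 Å at the saddle point of step 1 and a C9-C8 bond order of 0.45.

B: How far have the three other ring bonds shifted in that picture?

A: Around the ring there is a C1-C8 bond order of 1.23, a C1-N2 bond order of 1.44 and a C9-N2 bond order of 1.31.

B: How high does that saddle point stand?

A: The conventions come ahead of the figure. A barrier counts from the molecule before its step, optimised on its own; all energies are electronic energies, without zero-point or thermal corrections, at B3LYP-D3/TZVP in the gas phase. A trained classifier tied each saddle point to its reaction in the RGD1 data set, which reports no path followed from any of them at a DFT level; the energies, at B3LYP-D3/TZVP, are the set's own; bond orders and charges are ours, at B3LYP-D3(BJ)/def2-SVP on its geometries. The data set lists steps 1 and 2 in the opposite direction: there the side told here as the reactant is listed as the product, and the barrier told here is counted from the data set's own energies of the saddle point and of that side. With that said, the optimised structures give a barrier of 34.1 kcal/mol for step 1. Beside it stands a reaction energy of -2.4 kcal/mol for step 1.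

B: Before we carry any label onward, what is such a label worth?

A: That needs saying plainly. Labels run through the whole chain; which of several like atoms carries a label into the next step is our convention and no finding.

B: Good. Which atoms of the open molecule change partners next?

A: In step 2 C7-C8 forms and C7-C9 breaks. C7 is one of the two methyl carbons on C9. In the reactant of the second step C7 is bonded to C9; in its product C7 is bonded to C8. That product is `C[C-]=[N+]=C(N)C(C)(C)C`, with labels `C[C-:9]=[N+:2]=[C:1](N)[C:8](C)(C)[CH3:7]`.

B: What does the new drawing show around C8, C9 and N2?

A: C8 now holds three methyl groups beside C1, which makes it the centre of a tert-butyl group. C9 keeps one methyl group and bears a formal negative charge. N2 bears a formal positive charge and is drawn with double bonds to both its carbon neighbours. Between the two drawings C1-C8 drops to a single bond and C1-N2 rises to a double bond. The amino group sits on C1 here too.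

B: The methyl carbon changes hands between two carbons that are not bonded to each other. How close is it to each at the saddle point?

A: The saddle point of the second step shows C7-C9 at 2.36 Å and C7-C8 at 2.16 Å at the saddle point of step 2. The methyl carbon holds a C7-C9 bond order of 0.40 and a C7-C8 bond order of 0.47.

B: And the backbone between those two carbons?

A: The backbone has a C1-C8 bond order of 1.27 and a C1-N2 bond order of 1.28.

B: What does this methyl shift cost?

A: For it the computed figure is a barrier of 85.4 kcal/mol for step 2. The other direction has a reverse barrier of 54.6 kcal/mol for step 2. With these comes a reaction energy of 30.8 kcal/mol for step 2.

B: By the labels, what separates the opening drawing from the closing one?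

A: The tally is brief. From the first structure to the last, by the labels: C7-C8 is there at the end and was not at the start; C9-C8 and C7-C9 were there at the start and are not at the end.

B: How does the energy profile look when the two steps are laid end to end?

A: A caution comes ahead of any such figure. The numbers do not say that a molecule would take this road: the data set holds each step as an entry of its own, and the joining is ours: one entry's product is the next entry's reactant, and its energies in the two entries agree within 0.05 kcal/mol. With that caution in place, the molecule in the middle comes up for inspection. From the product of step 1 it is 36.5 kcal/mol back over step 1's saddle point and 85.4 kcal/mol on over step 2's: the way back is the lower one.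

B: Now the top of this road.

A: The saddle point of step 2, 83.0 kcal/mol above the starting molecule, is the highest point of this chain.

B: The bookkeeping for that height, please.

A: The saddle point of step 2 lies 83.0 kcal/mol above the starting molecule: the product of step 1 lies 2.4 kcal/mol below the starting molecule, and step 2's barrier of 85.4 kcal/mol comes on top of that.

B: And the charged structure that closes the chain of steps.

A: This chain ends 28.4 kcal/mol above the starting molecule.

B: Then the two barriers side by side.

A: The largest barrier, 85.4 kcal/mol, is step 2's, and no rise to a later saddle point is larger: judged by electronic energy, step 2 is the slowest step of this chain.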